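`O=[C:4]=[CH:3]F.FC(F)[CH:1]=[O:2]>>O=[C:4]1[C@H:3](F)[C@H:1](C(F)F)[O:2]1`

`C[CH:3]=[C:4]=O.FC(F)[CH:1]=[O:2]>>C[C@@H:3]1[C:4](=O)[O:2][C@@H:1]1C(F)F`

The two reactions shown share their class: either one, taken from left to right as drawn, is a [2+2] cycloaddition of a ketene with a carbonyl compound to a beta-lactone.

Both reactions share one aldehyde, `[O:2]=[CH:1]C(F)F`, with C1 as its carbonyl carbon, O2 as its carbonyl oxygen and a difluoromethyl group on C1. On the left-hand side of the fluoro member, the ketene beside it is `O=[C:4]=[CH:3]F`; on the left-hand side of the methyl member, it is `C[CH:3]=[C:4]=O`. Each right-hand side is one molecule with a four-membered ring: `O=[C:4]1[O:2][C@@H:1](C(F)F)[C@H:3]1F` for the fluoro member and `C[C@@H:3]1[C:4](=O)[O:2][C@@H:1]1C(F)F` for the methyl member. Two bonds form, C3-C1 and C4-O2, and they close that ring. C3-C4 drops to a single bond, and C1-O2 drops to a single bond. The one group changed stands on C3: a fluorine atom in the fluoro member, a methyl group in the methyl member. C3 is an atom whose bonds change, and the group sits directly on it on both sides, on the ketene carbon at the left and on the ring carbon at the right.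

The level B3LYP-D3(BJ)/def2-SVP and electronic energy are common to the four reaction energies; in the solvent model no structure is relaxed again: reactants and products stand as optimised in the gas phase; either member's reaction energy is a difference between the separate, relaxed molecules of the two sides: right-hand side less left-hand side; lower means more negative or less positive, and a lower member is named only where the two differ by more than 1.0 kcal/mol.

Taken in the gas phase, the reaction energy is -47.6 kcal/mol in the fluoro member's case and -39.1 kcal/mol in the methyl member's; the two differ by 8.5 kcal/mol, with the fluoro member the lower.

In a conductor-like polarizable continuum model of acetonitrile the fluoro member shows a reaction energy of -48.9 kcal/mol, the methyl member one of -40.3 kcal/mol: the fluoro member is lower in reaction energy by 8.6 kcal/mol.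

The difference, the methyl member's reaction energy less the fluoro member's, is what a formal exchange would cost or give: the methyl member's reaction forwards together with the fluoro member's backwards.

As the medium changes, the fluoro member's reaction energy shifts by -1.3 kcal/mol, the methyl member's by -1.2 kcal/mol: the difference goes from +8.5 kcal/mol to +8.6 kcal/mol, a change of 0.1 kcal/mol.

For this class the count runs over 461 pairs, which draw on 357 reactions: signs aside, the median is 0.5 kcal/mol for a reaction energy's shift and 0.3 kcal/mol for a difference's change, and 0.8 kcal/mol bounds the change in eight pairs out of ten; ranking is possible in the gas phase for 393 pairs: in the conductor-like model of acetonitrile the ranking comes out the same in 383, opposite in none, too close to call in 10; this pair was itself counted.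

For one more pair from the class, carry the difference in the gas phase over unchanged; eight times out of ten the difference in the conductor-like model of acetonitrile lies within 0.8 kcal/mol of that; the lower member stays the lower in 383 of 393 pairs that can be ranked; single reaction energies are shifted more, but less than twice as much: 0.5 kcal/mol against 0.3 kcal/mol in the median; the 0.8 kcal/mol reflects how the differences scatter, not how accurate the continuum model is.

Held against that rule, this pair's difference changes by 0.1 kcal/mol, within the rule's 0.8 kcal/mol; in the gas phase as in the conductor-like model of acetonitrile, the lower reaction energy belongs to the fluoro member.

How often such an estimate holds was counted on some computed cases of the class; for further cases it may hold less often.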